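As drawn, a formyl group sits on the nitrogen and a hydroxymethyl group sits on the methine carbon next to that nitrogen: `C[C@H](N[CH:2]=[O:1])[CH2:4][OH:3]>>C[C@H](N[CH2:2][OH:1])[CH:4]=[O:3]`. The class of this step gathers steps that start from one molecule, drawn from two public data sets and recomputed alike, in each of which, as here, a carbon-hydrogen bond forms, a hydrogen-oxygen bond forms, a carbon-hydrogen bond breaks, a hydrogen-oxygen bond breaks, a carbon-oxygen single bond becomes a double bond and a carbon-oxygen double bond becomes a single bond. Of a structure only the changing bonds, and which of them have an atom in common, decide on membership; 10 non-hydrogen atoms is the largest member's size.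

The reactant holds a secondary amide and a primary alcohol in one molecule. The formyl carbon C2 carries one hydrogen, the amide nitrogen and a doubly bonded O1. C4 is a methylene carbon carrying H4, a second hydrogen and O3, and O3 carries H3. The methine carbon also bears a methyl group, and two atoms, the nitrogen and the methine carbon, lie between C2 and C4. Two hydrogens pass between the two ends of the molecule: C4-H4 breaks and C2-H4 forms, while O3-H3 breaks and O1-H3 forms. C4-O3 rises to a double bond and C2-O1 drops to a single bond. At the saddle point the reacting atoms form a ring of six atoms: C2, O1, H3, O3, C4 and H4. The product has an aldehyde group at C4 and, on the nitrogen, a hydroxymethyl group in which C2 bears two hydrogens, the former H4 among them, and O1 bears the former H3.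

On geometries from B3LYP-D3(BJ)/def2-SVP throughout: electronic energies in the gas phase, with barriers from the minimum at the reactant end of the path. Between B3LYP/def2-SVP and B3LYP-D3(BJ)/def2-SVP this step's barrier moves by -0.5 kcal/mol: from 59.9 kcal/mol to 59.4 kcal/mol. For that change the class's median is -0.5 kcal/mol over 80 steps computed alike; eight of ten lie between -1.2 kcal/mol and +0.1 kcal/mol; this step lies inside that span. The class's median move is small, -0.5 kcal/mol, so it is the allowance that counts; for a next step computed alike expect the barrier at B3LYP-D3(BJ)/def2-SVP within 0.7 kcal/mol of its barrier at B3LYP/def2-SVP plus the class's median: of the steps counted, eight of ten or more bear that out. This step's own barriers, 59.9 kcal/mol at B3LYP/def2-SVP and 59.4 kcal/mol at B3LYP-D3(BJ)/def2-SVP, differ by 0.5 kcal/mol; the class's median added gives a sum of 59.4 kcal/mol, 0.0 kcal/mol away: within the allowance. The 80 steps counted include this step.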